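Student: How high is the barrier when this small diazene gives off dinitrogen, and what does the saddle point look like?

Here is the problem as it is set. Take the step `[H]/N=[CH:7]\[N:3]=[N:5]/[H]>>N=[CH2:7].[N:5]#[N:3]`. The convention comes next: what follows is electronic energy at B3LYP-D3/TZVP in the gas phase wherever nothing else is named, with each barrier counted from the reactant as the data set optimised it on its own. The energies are the RGD1 data set's own, at B3LYP-D3/TZVP; the set assigned the saddle point to this reaction with a trained classifier and reports no path followed from it at a DFT level; bond orders and charges are ours, at B3LYP-D3(BJ)/def2-SVP on the data set's geometries. Wanted are the barrier and the three distances C7-H5, N5-H5 and C7-N3 at the transition state.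

Let us read the structures. In the reactant `[H]/N=[CH:7]\[N:3]=[N:5]/[H]`, the carbon C7 carries an imine nitrogen, one hydrogen, and the nitrogen N3. N3 is doubly bonded to N5, and N5 holds H5. On the product side stand two molecules, `[CH2:7]=N` and `[N:5]#[N:3]`. Setting the two sides next to each other tells us what changes. C7-H5 forms. N5-H5 breaks. C7-N3 breaks. The atoms C7, N3, N5 and H5 make up a ring of four atoms at the transition state.

Now, what would one expect with no computer at hand? The forecaster reasoned that the stability of dinitrogen gives a strong driving force. It reasoned that a hydrogen shift in a ring of four atoms is poorly aligned, and that the carbon receiving the hydrogen is not strongly basic. The forecaster thought that the imine group on the carbon would help somewhat. The forecaster concluded that the driving force should pull the barrier below that of a thermoneutral shift of this kind.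

The driving force comes out of the calculation as a reaction energy of -50.5 kcal/mol in electronic energy at B3LYP-D3/TZVP in the gas phase (between the molecules of the two sides, each as the data set optimised it on its own). For the climb itself the calculation gives a 54.6 kcal/mol barrier in electronic energy at B3LYP-D3/TZVP in the gas phase (above the reactant as the data set optimised it on its own). On the height: the blind forecast of 30.0 kcal/mol for the barrier in electronic energy at B3LYP-D3/TZVP in the gas phase (above the reactant as the data set optimised it on its own) came out 24.6 kcal/mol too low. For the back reaction the calculation gives a 105.1 kcal/mol reverse barrier in electronic energy at B3LYP-D3/TZVP in the gas phase (above the separate products, each as the data set optimised it on its own).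

Next, the geometry. The forecaster expected the bond from carbon to nitrogen to be stretched but still present at the saddle point. It expected the new bond from carbon to hydrogen to be partly made, at a distance beyond that of a normal bond of its kind. The forecaster pictured the hydrogen transfer as the less advanced of these two changes.

In the calculated saddle point we find C7-H5 at 1.62 Å and N5-H5 at 1.27 Å and C7-N3 at 1.98 Å at the transition state. On the new bond: the forecast of 1.45 Å for C7-H5 came out 0.17 Å too short. On the bond to the leaving nitrogen: the forecast of 1.80 Å for C7-N3 came out 0.18 Å too short.

How far has each bond come? One word on terms: by bond order is meant the Wiberg bond order in the IAO basis, by charge the IAO charge, at B3LYP-D3(BJ)/def2-SVP on the data set's geometries. The calculation gives a bond order of 0.30 for C7-H5 at the transition state and a bond order of 0.50 for C7-N3. Expressed as shares, C7-H5 has made 32% of its change in bond order, and C7-N3 has made 54% of its change in bond order. Comparing these two: at the transition state, C7-H5 is less advanced than C7-N3. For the bond that gives up the hydrogen, N5-H5 has made 38% of its change in bond order at the transition state. Between the two nitrogens the calculation gives a bond order of 2.30 for N3-N5. Over all three, the three forming and breaking bonds have made 41% of their change in bond order on average, and the saddle point is central.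

In short: a barrier of 54.6 kcal/mol in electronic energy at B3LYP-D3/TZVP in the gas phase (above the reactant as the data set optimised it on its own); C7-H5 at 1.62 Å and N5-H5 at 1.27 Å and C7-N3 at 1.98 Å at the transition state.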